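`CO/[C:9]([CH3:6])=[CH:3]/[C:4](C)=[O:2]>>CO[C:9](=[CH2:6])/[CH:3]=[C:4](/C)[OH:2]`

`C[C:4](=[O:2])/[CH:3]=[C:9](/c1ccoc1)[CH3:6]>>C/[C:4]([OH:2])=[CH:3]/[C:9](c1ccoc1)=[CH2:6]`

The two reactions shown share their class: either one, taken from left to right as drawn, is a [1,5] sigmatropic shift of hydrogen from a methyl group, cis to the carbonyl group, to the oxygen of an enone or enal, giving a dienol.

One group separates the two reactions: on C9, the methoxy member carries a methoxy group where the 3-furyl member carries a 3-furyl ring. Left-hand side, both members: an enone. O2 is the carbonyl oxygen on C4, C3 and C9 share the carbon-carbon double bond, and C6 is a methyl carbon on C9 that holds H6. Right-hand side, both members: a dienol. O2 is now a hydroxyl oxygen holding the former H6, and C6 is a methylene end on C9. The bond changes are the same in both members, so I'll write them once. H6-O2 forms and H6-C6 breaks. C6-C9 rises to a double bond and C3-C4 rises to a double bond. C9-C3 drops to a single bond and C4-O2 drops to a single bond. Now the position of the changed group: it sits directly on C9 on both sides of each reaction, on an atom whose bonds change. In the methoxy member, the group's oxygen is bonded to C9 and its methyl carbon is two bonds from C9. In the 3-furyl member, a carbon of the five-membered ring is bonded to C9 and the ring oxygen is three bonds from C9.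

The reaction energies compared come from the single level B3LYP-D3(BJ)/def2-SVP, for the gas phase; two reaction energies within 1.0 kcal/mol of each other are too close to call; otherwise the more negative one is named as the lower; the same structures, optimised at B3LYP-D3(BJ)/def2-SVP, are used for both kinds of energy, and the harmonic frequencies come from that level; for both members the reaction energy is taken between the reactant and the product, each at its lowest located minimum, right-hand side less left-hand side; free energy is meant at 298.15 K, with each molecule as an ideal gas at 1 atm.

The methoxy member has a reaction energy of 9.4 kcal/mol in electronic energy, the 3-furyl member one of 11.9 kcal/mol; the methoxy member's reaction energy is the lower of the two, by 2.5 kcal/mol.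

The reaction energies in free energy are 11.1 kcal/mol (the methoxy member) and 13.1 kcal/mol (the 3-furyl member): a difference of 2.0 kcal/mol, and the methoxy member lies lower.

Run the 3-furyl member's reaction forwards and the methoxy member's backwards, on paper: the energy of that exchange is the 3-furyl member's reaction energy less the methoxy member's.

From electronic energy to free energy, +1.7 kcal/mol is the shift of the methoxy member's reaction energy and +1.2 kcal/mol that of the 3-furyl member's; the difference between the two changes by 0.5 kcal/mol, from +2.5 kcal/mol to +2.0 kcal/mol.

In this class, where 75 pairs of 67 reactions are counted, a reaction energy shifts by 1.5 kcal/mol in the median, a difference by 0.3 kcal/mol (sizes only); eight in ten differences change by 0.5 kcal/mol at most; a lower member is named in electronic energy in 44 pairs; in free energy that member stays lower in 39, gives way in none, and the call is too close in 5; that count includes this pair.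

For a pair of the class that was not counted, the difference in free energy can be put equal to the one in electronic energy, a rule that is off by 0.5 kcal/mol or less eight times out of ten; the ranking is kept in 39 of 44 ranked pairs; single reaction energies are shifted at least twice as much, 1.5 kcal/mol against 0.3 kcal/mol in the median; agreement between the two settings is counted; the accuracy of the harmonic treatment is a separate matter.

This pair's own difference changes by 0.5 kcal/mol between the two settings, within the rule's 0.5 kcal/mol; the ranking is the same both times: the methoxy member lies lower in electronic energy and in free energy.

How often such an estimate holds was counted on some computed cases of the class; for further cases it may hold less often.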